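The case is drawn as `COC[N:4]=[N+:7]=[N-:9].Fc1c(F)c(F)c([C:2]#[CH:8])c(F)c1F>>COC[n:4]1[n:7][n:9][c:2](-c2c(F)c(F)c(F)c(F)c2F)[cH:8]1`, and the drawing alone settles which groups sit on the reacting atoms. N4 is the end nitrogen of a chain of three nitrogens, N4, N7 and N9, with the formal positive charge on N7 and the formal negative charge on N9. N4 also carries a methylene carbon, and that carbon is joined to an oxygen bearing a methyl group. On the other molecule, C2 and C8 are the two carbons of the triple bond. C2 is joined to a benzene ring whose other five ring carbons each hold a fluorine, and C8 carries a hydrogen. As drawn, from left to right, this step is a 1,3-dipolar cycloaddition of an azide to an alkyne. Two new bonds form, N4-C8 and N9-C2. The product holds a ring of five atoms, three nitrogens and two carbons. In that ring C8 stands between N4 and C2, the two atoms that bear the substituents, while N7 and N9 bear none.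

What stays open concerns the energy. How high is the saddle point between these two ends? Is "the barrier" one number, or does the number depend on the level applied to the same structures? And where does the step lead?

A figure needs a convention before it means anything, and here energies are given in electronic energy at ωB97M-V/def2-TZVP//B3LYP-D3(BJ)/def2-SVP in the gas phase and a barrier is counted from the separated molecules, unless something else is named. On that convention the calculation finds a barrier of 18.5 kcal/mol at ωB97M-V/def2-TZVP//B3LYP-D3(BJ)/def2-SVP in the gas phase, in electronic energy, above the separated molecules.

That figure is one of several for this saddle point. For the structures in question, level after level on the same structures (the saddle point and the minima on both sides, from B3LYP-D3(BJ)/def2-SVP), the barrier in electronic energy above the separated molecules in the gas phase reads 12.8 kcal/mol at B3LYP-D3(BJ)/def2-SVP, 12.2 kcal/mol at B3LYP-D3(BJ)/6-31G(d), 17.2 kcal/mol at B3LYP-D3(BJ)/def2-TZVP, 16.2 kcal/mol at M06-2X/6-31G(d) and 18.5 kcal/mol at ωB97M-V/def2-TZVP. Each value can be held against the one from the level that produced the geometries. The first comparison swaps the basis set alone: set against B3LYP-D3(BJ)/def2-SVP, B3LYP-D3(BJ)/6-31G(d)//B3LYP-D3(BJ)/def2-SVP moves the barrier, counted from the separated molecules, by 0.6 kcal/mol: the two values count as about the same; both barriers are in electronic energy in the gas phase. The second is also a swap of basis set, and set against B3LYP-D3(BJ)/def2-SVP, B3LYP-D3(BJ)/def2-TZVP//B3LYP-D3(BJ)/def2-SVP raises the barrier, counted from the separated molecules, by 4.4 kcal/mol; both barriers are in electronic energy in the gas phase. The third swaps functional and basis set, and set against B3LYP-D3(BJ)/def2-SVP, M06-2X/6-31G(d)//B3LYP-D3(BJ)/def2-SVP raises the barrier, counted from the separated molecules, by 3.4 kcal/mol; both barriers are in electronic energy in the gas phase.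

The path ends with a -66.2 kcal/mol reaction energy at B3LYP-D3(BJ)/def2-SVP in the gas phase, in electronic energy, between the minima at the two ends of the path. The calculation also gives a -68.2 kcal/mol reaction energy at ωB97M-V/def2-TZVP//B3LYP-D3(BJ)/def2-SVP in the gas phase, in electronic energy, between the minima at the two ends of the path.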